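How high is the barrier when this cobalt hydride hands its hydrogen to the alkene? An answer opens with the drawing, and the step to read is this one: `[CoH:1]<-1(<-[C-]#[O+])(<-[CH:3](CN(C(=O)[C@]2(C[C@H]2CN)c2cscc2)CC=C)=[CH2:2]1)(<-[P:5](c1ccccc1)(c1ccccc1)c1ccccc1)<-[C-]#[O+]>>[Co:1](<-[C-]#[O+])(<-[P:5](c1ccccc1)(c1ccccc1)c1ccccc1)(<-[C-]#[O+])[CH2:2][CH2:3]CN(C([C@]1(C[C@H]1CN)c1ccsc1)=O)CC=C`. The change drawn is an insertion of an alkene into a cobalt-hydrogen bond that gives the linear alkyl. Co1 holds H1 and the alkene C3-C2 side-on. C3 carries the chain to a tertiary amide, whose nitrogen also holds an allyl group and whose acyl side is a cyclopropane ring bearing a thiophene ring and an aminomethyl group. At the start Co1 holds triphenylphosphine and two carbon monoxide ligands. At the start the alkene is already lined up with the bond from Co1 to H1. At the start P5 stands beside H1 on Co1, and at the end it still stands beside H1. In the final form C2 stays bonded to Co1 as a methylene carbon, and C3 keeps the amide chain. The source of both geometries and energies is OrbMol v2 (a neural network potential); OrbMol v2 approximates ωB97M-V/def2-TZVPD, and a small network taught at this level on similar steps corrected both geometries and energies. C3-H1 forms, and Co1-H1 and Co1-C3 pass into an agostic contact. The drawing omits it, but at the end H1 and C3 are still held by Co1, an agostic contact. All three points were calculated with paired spins, as a singlet. One arrangement of the ligands was computed. No other reactive group of the molecule was examined.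

The forecaster was given the drawing, the kind of step, the method and a note on the starting form, but no number. The forecaster judged the metal electron-saturated and the hydride fairly mobile. It reasoned that the phosphine, a stronger donor than carbon monoxide, pushed electron density onto the metal, made H1 more hydridic and at the same time held the alkene a little tighter through back-donation. It expected a low barrier, as little reorganisation was needed and cobalt hydrides of this type migrate easily, though it judged that crowding beside the phosphine at the substituted carbon C3 set the barrier a little above that of a simple terminal alkene. It reasoned that the metal lost coordination in the alkyl, but that the strong new carbon-hydrogen bond and a residual agostic contact recovered enough for moderate exothermicity. It expected an early saddle point, with Co1-H1 stretched only a little and C3-H1 still well short of full bond formation.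

The scale is gas-phase electronic energy, from the first minimum. The step passes through a saddle point 2.7 kcal/mol above the start. One initial conformer lies behind the barrier. Counted from the start, the final form is 3.2 kcal/mol lower, which leaves 5.9 kcal/mol for the reverse step. In one direction, forward or back, the barrier is near the method's error. Zero-point energy is missing from the electronic energies, and a hydrogen moves in this step.

Turning to the geometry, at the top of the barrier C3-H1 is 1.62 Å, in the final form 1.18 Å. Co1-H1 stands at 1.49 Å at the top of the barrier, against 1.47 Å in the starting form and 1.69 Å in the final form. Co1-C3 reads 2.13 Å at the top of the barrier, against 2.21 Å in the starting form and 2.18 Å in the final form. C3-C2 reads 1.40 Å at the top of the barrier, against 1.36 Å in the starting form and 1.49 Å in the final form. Co1-C2 is 2.07 Å at the top of the barrier and 1.95 Å in the final form. Co1-P5 reads 2.20 Å at the top of the barrier, against 2.17 Å in the starting form and 2.25 Å in the final form. The angle Co1-H1-C3 measures 86° at the top of the barrier.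

The forecast can now be marked line by line. For the barrier the guess came to 6.0 kcal/mol, 3.3 kcal/mol too high. For the end minus the start the forecast stood at -7.0 kcal/mol, 3.8 kcal/mol too low. The guess of 1.70 Å for C3-H1 in the transition state came out 0.08 Å too long. For Co1-H1 at the saddle point the forecast came to 1.53 Å, 0.04 Å too long. The drawing fixed which carbon ends on cobalt, and the calculation did not choose it.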